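Two bonds are at issue in `c12[n+](C)cn(CC(=O)NCC(=O)[O-])c2nc(N)n[c:3]1[O-:5].C=C[CH2:4][Br:9]>>Nc1n[c:3]([O:5][CH2:4]C=C)c2c(n1)n(c[n+]2C)CC(=O)NCC([O-])=O.[Br-:9]`: O5-C4 forms and C4-Br9 breaks. The drawing shows a halide displacement at carbon by an aryloxide. The substrate is a fused pair of rings, one six-membered and one five-membered, with a formal positive charge on the methylated ring nitrogen. The side chain on the other nitrogen of the five-membered ring ends in a carboxylate group with a formal negative charge of its own. O5 carries a formal negative charge as well and is bonded to C3. In the allyl bromide, C4 is the methylene carbon between the vinyl group and Br9. In the products, C4 is bonded to O5, and Br9 stands apart as bromide.

How high is the barrier of this step? What becomes of that number when the kind of energy changes, and from where is it counted? For the answers, counting starts at the isolated molecules, with gas-phase electronic energy, where nothing else is named. The origin of the structures and energies is OrbMol v2, a neural network potential. The calculation assigns the step a barrier that comes to 10.4 kcal/mol in electronic energy above the isolated molecules. One starting conformer underlies the barrier.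

The treatment of low modes after Grimme places the entropy of each vibration between that of a harmonic oscillator and that of a free rotor, closer to the rotor the softer the vibration, while zero-point energy and enthalpy stay harmonic. The step then carries a barrier that comes to 23.9 kcal/mol in free energy (Grimme's treatment of low modes, at 298 K and 1 atm) above the isolated molecules. On the scale of free energy, the barrier from the separate molecules is 13.5 kcal/mol higher than in electronic energy.

And from where is the barrier counted? The same saddle point also carries a barrier that comes to 20.0 kcal/mol in electronic energy above the two partners' complex. From the partners' complex the electronic barrier is 9.6 kcal/mol higher than from the separated molecules. Beside it stands a barrier that comes to 21.1 kcal/mol in free energy above the two partners' complex. The potential stands in for ωB97M-V with def2-TZVPD.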